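`C[N:3]([C:5](c1cccnc1)=[O:9])[Si:8](C)(C)C>>C/[N:3]=[C:5](\c1cccnc1)[O:9][Si:8](C)(C)C`

`C[N:3]([C:5](C1OCCO1)=[O:9])[Si:8](C)(C)C>>C/[N:3]=[C:5](\C1OCCO1)[O:9][Si:8](C)(C)C`

The two reactions drawn here belong to one class: read from left to right, each is a 1,3-shift of a silyl group from nitrogen to oxygen.

One group separates the two structures, and it sits on C5. In the 3-pyridyl member it is a pyridine ring, joined to C5 through a ring carbon separated from the ring nitrogen by one other carbon. In the 1,3-dioxolan-2-yl member it is a saturated five-membered ring holding two oxygens, joined to C5 through the ring carbon between those oxygens. Everything else in the two starting molecules is the same. Each is an amide with C5 as the carbonyl carbon, double-bonded to O9 and single-bonded to N3. N3 bears a methyl group and a trimethylsilyl group, whose silicon is Si8. In both reactions Si8-O9 forms and Si8-N3 breaks. As drawn, N3-C5 rises to a double bond and C5-O9 drops to a single bond. C5 belongs to neither the bond that forms nor the bond that breaks, but it is bonded directly to N3 and O9, the two atoms that exchange Si8. The changed group therefore stands next to both of them. The products are silyl imidates, with the methyl group on N3, the trimethylsilyl group on O9, and the changed group still on C5.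

One set of geometries, from B3LYP-D3(BJ)/def2-SVP, serves both levels; the two barriers have the same kind of zero: the reactant at its lowest located minimum; gaps of 1.0 kcal/mol or less are left uncalled; electronic energy and the gas phase apply to every barrier here.

The 3-pyridyl member's barrier stands at 16.8 kcal/mol and the 1,3-dioxolan-2-yl member's at 18.8 kcal/mol at B3LYP-D3(BJ)/def2-SVP, a gap of 2.0 kcal/mol with the 3-pyridyl member as the lower.

At B3LYP-D3(BJ)/def2-TZVP one finds a barrier of 16.6 kcal/mol for the 3-pyridyl member and of 18.2 kcal/mol for the 1,3-dioxolan-2-yl member; the 3-pyridyl member's is the lower by 1.6 kcal/mol.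

Between B3LYP-D3(BJ)/def2-SVP and B3LYP-D3(BJ)/def2-TZVP the two barriers move by -0.2 kcal/mol (the 3-pyridyl member) and -0.6 kcal/mol (the 1,3-dioxolan-2-yl member): the gap (the 1,3-dioxolan-2-yl member's barrier less the 3-pyridyl member's) goes from +2.0 kcal/mol to +1.6 kcal/mol and so moves by 0.4 kcal/mol.

Taking the counted pairs of the class together, 244 pairs of 171 reactions, by size, the median move is 0.5 kcal/mol for a barrier and 0.2 kcal/mol for a gap, and eight gaps of ten move by 0.4 kcal/mol or less; where the gap is called at B3LYP-D3(BJ)/def2-SVP, in 162 pairs, the order holds at B3LYP-D3(BJ)/def2-TZVP in 150, turns in none and is too close to call in 12; this pair is among those counted.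

For a further pair of this class, the gap at B3LYP-D3(BJ)/def2-TZVP is usually found within 0.4 kcal/mol of the gap at B3LYP-D3(BJ)/def2-SVP; the barriers themselves move at least twice as far: 0.5 kcal/mol in the median against 0.2 kcal/mol; the 0.4 kcal/mol comes from the spread of the gaps' moves and says nothing of the error of either level.

The gap of this pair moves by 0.4 kcal/mol, which lies within the 0.4 kcal/mol that covers eight cases of ten; the order of the two holds, with the 3-pyridyl member the lower at B3LYP-D3(BJ)/def2-SVP as at B3LYP-D3(BJ)/def2-TZVP.

How often such an estimate holds was counted on some computed cases of the class; for further cases it may hold less often.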